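Look at the two partners before anything else. In `C[Si](C)(C)[C:2]([CH:5]=[CH2:7])=[CH2:4]` the carbons C4, C2, C5 and C7 run in a chain, with double bonds at C2-C4 and C7-C5. The trimethylsilyl group sits on C2, an inner carbon of that chain, right next to the end carbon C4. The other end, C7, carries hydrogens and no group. In `N#C/[CH:3]=[CH:1]/Cl` the double bond C3-C1 has the cyano group on C3 and the chlorine on C1.

The step as drawn is `C[Si](C)(C)[C:2]([CH:5]=[CH2:7])=[CH2:4].N#C/[CH:3]=[CH:1]/Cl>>C[Si](C)(C)[C:2]1=[CH:5][CH2:7][C@H:3](C#N)[C@@H:1](Cl)[CH2:4]1`.

The step drawn here, read from left to right, is a Diels-Alder reaction.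

C7 joins C3 and C4 joins C1, so the product has a six-membered ring. In that ring the cyano-bearing C3 stands next to C7, the chlorine-bearing C1 stands next to C4, and the silicon group stays on C2. C5-C2 rises to a double bond, and C7-C5, C2-C4 and C3-C1 each drop to a single bond.

The saddle point of this step and the minima on both sides were optimised at B3LYP-D3(BJ)/def2-SVP in the gas phase. At the saddle point the reacting atoms form a ring of six atoms, and the form in hand is exo, with the cyano group as the reference group. Every other level here is a single point on those geometries.

Which number do I write down for this saddle point, and how far does it differ from level to level? What is the reaction energy at each level?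

Unless something else is named, an energy here is an electronic energy at B3LYP-D3(BJ)/def2-SVP in the gas phase and a barrier is counted from the separated molecules. The calculation gives a 10.2 kcal/mol barrier at B3LYP-D3(BJ)/def2-SVP in the gas phase, in electronic energy, above the separated molecules. Beside that barrier stands a reaction energy of -50.1 kcal/mol at B3LYP-D3(BJ)/def2-SVP in the gas phase, in electronic energy, between the separate, relaxed molecules of the two sides.

Start with a change of basis set, to B3LYP-D3(BJ)/6-31G(d). On those geometries the calculation comes to a 10.7 kcal/mol barrier at B3LYP-D3(BJ)/6-31G(d)//B3LYP-D3(BJ)/def2-SVP in the gas phase, in electronic energy, above the separated molecules. For the whole step there is a reaction energy of -50.4 kcal/mol at B3LYP-D3(BJ)/6-31G(d)//B3LYP-D3(BJ)/def2-SVP in the gas phase, in electronic energy, between the separate, relaxed molecules of the two sides. Going from B3LYP-D3(BJ)/def2-SVP to B3LYP-D3(BJ)/6-31G(d)//B3LYP-D3(BJ)/def2-SVP, in electronic energy in the gas phase, moves the barrier, counted from the separated molecules, by 0.5 kcal/mol: the two values count as about the same.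

Now keep that basis set and turn to B3LYP/6-31G(d). Here the saddle point stands at a 21.7 kcal/mol barrier at B3LYP/6-31G(d)//B3LYP-D3(BJ)/def2-SVP in the gas phase, in electronic energy, above the separated molecules. The two ends of the step are separated by a reaction energy of -41.6 kcal/mol at B3LYP/6-31G(d)//B3LYP-D3(BJ)/def2-SVP in the gas phase, in electronic energy, between the separate, relaxed molecules of the two sides. Going from B3LYP-D3(BJ)/def2-SVP to B3LYP/6-31G(d)//B3LYP-D3(BJ)/def2-SVP, in electronic energy in the gas phase, raises the barrier, counted from the separated molecules, by 11.5 kcal/mol.

The remaining level is ωB97M-V/def2-TZVP, with another functional and another basis set. On the same geometries it yields a 17.9 kcal/mol barrier at ωB97M-V/def2-TZVP//B3LYP-D3(BJ)/def2-SVP in the gas phase, in electronic energy, above the separated molecules. For the step as a whole, the entry is a reaction energy of -51.9 kcal/mol at ωB97M-V/def2-TZVP//B3LYP-D3(BJ)/def2-SVP in the gas phase, in electronic energy, between the separate, relaxed molecules of the two sides. Going from B3LYP-D3(BJ)/def2-SVP to ωB97M-V/def2-TZVP//B3LYP-D3(BJ)/def2-SVP, in electronic energy in the gas phase, raises the barrier, counted from the separated molecules, by 7.7 kcal/mol.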